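Start with what sits on each reacting atom. In the smaller partner, chloroketene, `O=[C:5]=[CH:1]Cl`, the end carbon C1 carries a chlorine and a hydrogen. C1 is double-bonded to the middle carbon C5, and C5 is double-bonded in turn to an oxygen of its own. The other partner, `C1CC1[CH:9]=[O:7]`, is cyclopropanecarbaldehyde. Its carbonyl carbon C9 carries a hydrogen and a cyclopropyl group, and it is double-bonded to the carbonyl oxygen O7. The cyclopropyl group is a ring of three carbons, attached through one of them, and none of its bonds changes in this reaction.

Two bonds form between the partners: C1-C9 joins the end carbon to the aldehyde carbon, and C5-O7 joins the middle carbon to the aldehyde oxygen. In the same step, C1-C5 drops to a single bond and C9-O7 drops to a single bond.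

The product is `O=[C:5]1[O:7][C@@H:9](C2CC2)[C@@H:1]1Cl`, a lactone. Its ring has four atoms, three carbons and one oxygen. Going round the ring from C5, the carbonyl carbon that keeps its outer oxygen, one passes C1, then C9, then O7, and arrives back at C5. The chlorine and the hydrogen stay on C1, which now stands next to the carbonyl carbon. The cyclopropyl group and the hydrogen stay on C9, which now stands next to the ring oxygen O7. The chlorine and the cyclopropyl group thus end up on neighbouring ring carbons. C1 and C9 each now carry four different groups, and the product is drawn with a definite configuration at both.

For this reaction's class there is a card, counted over 31 reactions that we computed ourselves; as drawn, each is a [2+2] cycloaddition of a ketene with a carbonyl compound to a beta-lactone, and each has a path that joins its two ends; all of them pair a monosubstituted ketene with an aliphatic aldehyde, come from parent structures in which the group on the ketene's end carbon and the group on the aldehyde's carbonyl carbon are varied, and have 9 to 12 non-hydrogen atoms in all. At ωB97M-V/def2-TZVP//B3LYP-D3(BJ)/def2-SVP in the gas phase, all energies are electronic; a barrier counts from the separated molecules. From 11.7 kcal/mol to 23.1 kcal/mol run the middle eight tenths of the card's barriers; the median of all is 17.9 kcal/mol. How far such an estimate carries, the members show: left out in turn and given the median of the others, they are missed by 3.3 kcal/mol on the mean; for 48% of them the estimate lies within two kcal/mol. For this reaction the estimate, the median of the other members, is 17.9 kcal/mol. The calculation gives a barrier of 15.9 kcal/mol. This barrier lies inside the span in which eight of ten of the card's barriers lie. The estimate missed by 2.0 kcal/mol, too high; that is smaller than the card's mean error of 3.3 kcal/mol. At the saddle point, for C1-C9 the card's middle eight tenths run from 2.10 Å to 2.45 Å, the card's estimate is 2.33 Å, the calculated length 2.45 Å; for C5-O7 the card's middle eight tenths run from 1.68 Å to 2.10 Å, the card's estimate is 1.83 Å, the calculated length 1.61 Å. The saddle point is central, judged by how far the bond changes have come.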